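Notes to self on `C[N+:2](=[CH2:1])[N-:9]C(=O)C(F)(F)F.Br[C:8]#[CH:6]>>C[N:2]1[CH2:1][C:8](Br)=[CH:6][N:9]1C(=O)C(F)(F)F`. Reading the structures as drawn: in `C[N+:2](=[CH2:1])[N-:9]C(=O)C(F)(F)F` the methylene carbon C1 is doubly bonded to N2, which carries a methyl group and the formal positive charge. N2 is bonded to N9, which carries the formal negative charge and sits next to the carbonyl of a trifluoroacetyl group. In `Br[C:8]#[CH:6]` the bromine is on C8 and the only hydrogen of the alkyne is on C6.

To get to `C[N:2]1[CH2:1][C:8](Br)=[CH:6][N:9]1C(=O)C(F)(F)F`, C1-C8 forms and N9-C6 forms, so a ring closes. In the drawing C1-N2 drops to a single bond and C8-C6 drops to a double bond. The bromine ends up on the ring carbon next to the methylene group, and the acylated nitrogen is joined to the ring carbon that keeps its hydrogen.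

There is one saddle point. How high is it, and from where is that height counted? Convention before any number: barriers are counted from the separated molecules; unless something else is named they are given in electronic energy, in the gas phase, at ωB97M-V/def2-TZVP//B3LYP-D3(BJ)/def2-SVP.

With that zero, the calculation gives a barrier in electronic energy above the separated molecules at ωB97M-V/def2-TZVP//B3LYP-D3(BJ)/def2-SVP in the gas phase that comes to 12.4 kcal/mol.

Now the starting point. The two partners can form a complex on the way to the saddle point, and this complex is a zero of its own. Counting from it, the same saddle point has a barrier in electronic energy above the complex of the two partners at ωB97M-V/def2-TZVP//B3LYP-D3(BJ)/def2-SVP in the gas phase that comes to 13.7 kcal/mol. How far apart do the two zeros lie at the level of the geometry? There, counted from the complex of the two partners the barrier in electronic energy at B3LYP-D3(BJ)/def2-SVP in the gas phase is 3.7 kcal/mol higher than counted from the separated molecules. The depth of the complex is no sharp number here: in a double-zeta basis close partners borrow each other's basis functions, and that lowers both the complex and the transition state by a few kcal/mol against the separated molecules.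

Next the level of theory, keeping the structures fixed. What does each level make of the same climb? Side by side, on the geometries optimised at B3LYP-D3(BJ)/def2-SVP, the saddle point's and those of the minima on both sides, the barrier in electronic energy above the separated molecules in the gas phase comes to 6.4 kcal/mol at B3LYP-D3(BJ)/def2-SVP, 5.2 kcal/mol at B3LYP-D3(BJ)/6-31G(d), 9.3 kcal/mol at PBE0-D3(BJ)/def2-TZVP and 12.4 kcal/mol at ωB97M-V/def2-TZVP. Against the geometry's own level, going from B3LYP-D3(BJ)/def2-SVP to B3LYP-D3(BJ)/6-31G(d)//B3LYP-D3(BJ)/def2-SVP, in electronic energy in the gas phase, lowers the barrier, counted from the separated molecules, by 1.2 kcal/mol. In the other direction, going from B3LYP-D3(BJ)/def2-SVP to PBE0-D3(BJ)/def2-TZVP//B3LYP-D3(BJ)/def2-SVP, in electronic energy in the gas phase, raises the barrier, counted from the separated molecules, by 2.9 kcal/mol.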